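In `[CH:5]#[N+:3][CH2-:4].CCC[C:6]#[N:2]>>CCC[C:6]1=[N:2][CH2:4][N:3]=[CH:5]1`, C6 carries the propyl chain of the nitrile `CCC[C:6]#[N:2]` and is triply bonded to N2, the terminal atom of that molecule. In the nitrile ylide `[CH:5]#[N+:3][CH2-:4]`, C5 is a terminal carbon with a single hydrogen, triply bonded to N3, and C4 is a methylene end joined to N3 by a single bond. The drawing places a formal positive charge on N3 and a formal negative charge on C4. The nitrile offers two atoms, C6 and N2, and the ylide offers three, C5, N3 and C4. Two bonds form: C5-C6 joins the terminal carbon of the ylide to the carbon that bears the propyl chain, and C4-N2 closes the ring through the methylene end. The product `CCC[C:6]1=[N:2][CH2:4][N:3]=[CH:5]1` is a five-membered ring without formal charges. C6-N2, triple as drawn in the nitrile, and C5-N3, triple as drawn in the ylide, are both double as drawn in the ring, and the propyl chain stays on C6.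

The step drawn here, read from left to right, is a 1,3-dipolar cycloaddition of a nitrile ylide to a nitrile.

What the drawing leaves open is a matter of energy. How high does the saddle point of this step lie, and how far does that number differ from level to level? The saddle point and the minima on both sides were optimised at B3LYP-D3(BJ)/def2-SVP, and each of the other levels named below is a single point on those structures. The discussion concerns this one saddle point, and which level stands nearest the truth lies outside what it can show.

The level is B3LYP-D3(BJ)/def2-SVP in the gas phase and the energies are given in electronic energy, unless something else is named; a barrier is counted from the separated molecules. The shifts come ahead of the barriers. For the first of the single points, in electronic energy in the gas phase, the change from B3LYP-D3(BJ)/def2-SVP to M06-2X/def2-TZVP//B3LYP-D3(BJ)/def2-SVP raises the barrier, counted from the separated molecules, by 3.4 kcal/mol. Next in the series, in electronic energy in the gas phase, the change from B3LYP-D3(BJ)/def2-SVP to PBE0-D3(BJ)/def2-TZVP//B3LYP-D3(BJ)/def2-SVP moves the barrier, counted from the separated molecules, by 0.3 kcal/mol, which counts as about the same. With the third, in electronic energy in the gas phase, the change from B3LYP-D3(BJ)/def2-SVP to ωB97M-V/def2-TZVP//B3LYP-D3(BJ)/def2-SVP raises the barrier, counted from the separated molecules, by 2.6 kcal/mol. For the fourth, in electronic energy in the gas phase, the change from B3LYP-D3(BJ)/def2-SVP to ωB97X-D/6-311+G(d,p)//B3LYP-D3(BJ)/def2-SVP raises the barrier, counted from the separated molecules, by 3.0 kcal/mol. As for the barriers themselves, keeping the structures of the saddle point and of the minima on both sides as B3LYP-D3(BJ)/def2-SVP gave them, the barrier in electronic energy above the separated molecules in the gas phase is 6.8 kcal/mol at B3LYP-D3(BJ)/def2-SVP, 10.2 kcal/mol at M06-2X/def2-TZVP, 7.1 kcal/mol at PBE0-D3(BJ)/def2-TZVP, 9.4 kcal/mol at ωB97M-V/def2-TZVP and 9.8 kcal/mol at ωB97X-D/6-311+G(d,p).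

The product side remains to be told. For the step as a whole, the calculation arrives at a reaction energy in electronic energy between the separate, relaxed molecules of the two sides at B3LYP-D3(BJ)/def2-SVP in the gas phase that comes to -59.9 kcal/mol. Single points on the minima of both sides supply a reaction energy in electronic energy between the separate, relaxed molecules of the two sides at M06-2X/def2-TZVP//B3LYP-D3(BJ)/def2-SVP in the gas phase that comes to -58.7 kcal/mol and a reaction energy in electronic energy between the separate, relaxed molecules of the two sides at PBE0-D3(BJ)/def2-TZVP//B3LYP-D3(BJ)/def2-SVP in the gas phase that comes to -66.1 kcal/mol. The remaining two levels supply a reaction energy in electronic energy between the separate, relaxed molecules of the two sides at ωB97M-V/def2-TZVP//B3LYP-D3(BJ)/def2-SVP in the gas phase that comes to -62.3 kcal/mol and a reaction energy in electronic energy between the separate, relaxed molecules of the two sides at ωB97X-D/6-311+G(d,p)//B3LYP-D3(BJ)/def2-SVP in the gas phase that comes to -63.1 kcal/mol.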